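Bonds to make and break, in the reaction `CC(C)C[C:3](=[O:7])[N:8](C)[SiH3:5]>>CC(C)C/[C:3]([O:7][SiH3:5])=[N:8]\C`: Si5-O7 forms and Si5-N8 breaks. The left side is a tertiary amide, neutral as drawn. C3 is the carbonyl carbon, O7 is its oxygen and N8 is the amide nitrogen. The right side is a neutral silyl imidate, built from exactly the same atoms, so the step turns one molecule into an isomer and nothing enters or leaves.

The step drawn here, read from left to right, is a 1,3-shift of a silyl group from nitrogen to oxygen.

Take the reacting atoms one at a time, as you would when checking a drawn scheme. Si5 carries three hydrogens on both sides of the arrow, and its fourth neighbour is the atom that changes: N8 on the left, O7 on the right. O7 starts with C3 as its one neighbour and ends with two neighbours, C3 and Si5. N8 starts with three neighbours, namely C3, Si5 and a methyl group, and ends with two, C3 and that same methyl group. C3 has three neighbours throughout: O7, N8 and the methylene carbon of an isobutyl group.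

The drawing also moves the double bond within the amide unit. N8-C3 rises to a double bond, and C3-O7 drops to a single bond. The carbonyl of the left side is therefore gone on the right, and a carbon-nitrogen double bond stands in its place.

The groups around this core stay as they are. The isobutyl group on C3 begins with a methylene carbon, which leads to a branching carbon bearing two methyl groups, and it appears unchanged on both sides. The methylene carbon next to C3 keeps both of its hydrogens, and no hydrogen moves anywhere in the step. The methyl group on N8 stays on N8 and is the one carbon group on that nitrogen. The only substituents on silicon are the three hydrogens, so Si5 carries no carbon group. Neither side of the reaction contains a ring as drawn.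

How far a bond has come means the share that it has made of its change in Wiberg bond order between the path's two ends; energies are electronic, at B3LYP-D3(BJ)/def2-SVP, in the gas phase, counted from the minimum at the reactant end of the path. 12.7 kcal/mol is the barrier, +4.8 kcal/mol the reaction energy. At the saddle point Si5-O7 measures 1.92 Å (bond order 0.46) and Si5-N8 measures 2.02 Å (bond order 0.47). 53%: so far, on the mean, the two forming and breaking bonds have come at the saddle point; over 162 steps of the class, computed alike, the median is 52%, and the middle eight tenths run from 48% to 54%: this step lies at the upper edge of that span, within a point of its end. Up to a reaction energy of +4.6 kcal/mol, their median, these steps make up the less uphill half, with saddle points at a median of 50%; the other half at 53%: 3 points apart, the less uphill half the less far along, but step by step the tie is weak (a correlation of +0.47 between reaction energy and progress; under +0.50): in this class the two halves do not part clearly; this step is of the more uphill half. Three classes, computed alike and ordered by their median reaction energies, each with that median and, behind it, the median of how far the bonds have come at its saddle points: 372 steps of the kind a retro-Diels-Alder loss of carbon dioxide from the bicyclic adduct of a 2-pyrone and an alkyne: -53.4 kcal/mol, 39%; 88 steps of the kind a ring closure of an alpha-diazoimine to a 1,2,3-triazole: -20.4 kcal/mol, 20%; this step's own class, 162 steps: +4.6 kcal/mol, 52%. On a next step of this step's class allow for 4 points to either side of the class's median: eight of ten or more of its steps lie within that.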